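Bonds to make and break in `CC[CH:3]=[C:8]=O.CC[C:4](C)=[C:1]=O>>CC[C@H:3]1[C:8](=O)[C@:4](C)(CC)[C:1]1=O`: C3-C1 forms, C8-C4 forms, C3-C8 drops to a single bond and C4-C1 drops to a single bond.

The step drawn here, read from left to right, is a [2+2] cycloaddition of two ketenes to a cyclobutane-1,3-dione.

The left-hand molecule is a ketene with C8 as its carbonyl carbon, double-bonded to oxygen and to C3; C3 carries an ethyl group and a hydrogen. The right-hand molecule is a ketene too: C1 is its carbonyl carbon, double-bonded to oxygen and to C4, and C4 carries an ethyl group and a methyl group. Each new bond joins the substituted end of one ketene to the carbonyl carbon of the other.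

New in the product is a four-membered all-carbon ring, running C3, C8, C4, C1, with the two ketone carbons C8 and C1 opposite each other. C3 is now a stereocentre bearing ethyl and hydrogen between both ketone carbons, and C4 is a quaternary stereocentre bearing methyl and ethyl.

Electronic energies in the gas phase, barriers from the separated molecules; both levels on geometries from B3LYP-D3(BJ)/def2-SVP. Between B3LYP/def2-SVP and B3LYP-D3(BJ)/def2-SVP this step's barrier moves by -7.4 kcal/mol: from 24.5 kcal/mol to 17.1 kcal/mol. The 50 steps of its class computed alike show -6.7 kcal/mol in the median for that change, eight of ten between -8.0 kcal/mol and -5.1 kcal/mol: this step lies inside that span. For a next step of this class computed alike: add the class's median to the barrier at B3LYP/def2-SVP and allow for 1.6 kcal/mol: in eight of ten or more of these steps the sum lay that near the barrier at B3LYP-D3(BJ)/def2-SVP. Taken as it is, this step's barrier at B3LYP/def2-SVP misses the one at B3LYP-D3(BJ)/def2-SVP by 7.4 kcal/mol; the sum with the median, 17.8 kcal/mol, is 0.7 kcal/mol off, within the allowance. This step is itself among the 50 steps counted.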